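`C=N/[N+:4](C)=[C-:2]\[CH2:7][CH2:6]C`

C6-C2 forms and C6-C7 breaks: these are the two events that turn `C=N/[N+:4](C)=[C-:2]\[CH2:7][CH2:6]C` into `C=N[N:4](C)[C:2](=[CH2:7])[CH2:6]C`. In the reactant C2 carries the formal negative charge and N4 the formal positive one, and the chain runs from C2 through C7 to C6. In the product both formal charges are gone.

What happens to the bonds next to the shifting carbon? As drawn, N4-C2 drops to a single bond, and C2-C7 rises to a double bond. C6, with the methyl group it bears, leaves C7 and ends on C2, while C7 remains as a terminal methylene end.

Which atoms are tied up at the saddle point? C2, C7 and C6 form a three-membered ring of reacting atoms there, and the changing bond N4-C2 lies outside that ring.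

On which footing do the energies stand? The saddle point and the minima on both sides of it were optimised at B3LYP-D3(BJ)/def2-SVP in the gas phase, and each other level is a single point on those structures. By convention, what follows is electronic energy at B3LYP-D3(BJ)/def2-SVP in the gas phase wherever nothing else is named, with each barrier counted from the minimum at the reactant end of the path.

How does the barrier of this carbon shift differ once the dispersion term is left out, and how does it differ at another level with another basis set? How high is the barrier at each level?

The dispersion term comes up before anything else. In the calculation, at B3LYP-D3(BJ)/def2-SVP, in electronic energy, the D3(BJ) dispersion term moves the barrier, counted from the minimum at the reactant end of the path, by 0.9 kcal/mol, which counts as about the same.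

Next is the change of level on the same structures. Here, set against B3LYP-D3(BJ)/def2-SVP, M06-2X/def2-TZVP//B3LYP-D3(BJ)/def2-SVP raises the barrier, counted from the minimum at the reactant end of the path, by 1.1 kcal/mol, both in electronic energy in the gas phase.

Now the barriers themselves, in that order of levels. For the migration of C6, the barrier in electronic energy above the minimum at the reactant end of the path in the gas phase, always with the saddle point and the minima on both sides as optimised at B3LYP-D3(BJ)/def2-SVP, comes to 43.5 kcal/mol at B3LYP-D3(BJ)/def2-SVP, 44.4 kcal/mol at B3LYP/def2-SVP and 44.6 kcal/mol at M06-2X/def2-TZVP.

What does the step give back between its two minima? At the geometry's own level the computed result is a -35.4 kcal/mol reaction energy in electronic energy between the minima at the two ends of the path at B3LYP-D3(BJ)/def2-SVP in the gas phase.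

With the dispersion term absent, the single points yield a -33.7 kcal/mol reaction energy in electronic energy between the minima at the two ends of the path at B3LYP/def2-SVP//B3LYP-D3(BJ)/def2-SVP in the gas phase.

The remaining level has a -33.0 kcal/mol reaction energy in electronic energy between the minima at the two ends of the path at M06-2X/def2-TZVP//B3LYP-D3(BJ)/def2-SVP in the gas phase.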